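`C[CH:6]=[C:4]=O.CN(C)c1ccc([CH:3]=[O:9])cc1>>CN(C)c1ccc([C@@H:3]2[C@@H:6](C)[C:4](=O)[O:9]2)cc1`

`C[CH:6]=[C:4]=O.Fc1ccc([CH:3]=[O:9])cc1>>C[C@@H:6]1[C:4](=O)[O:9][C@H:3]1c1ccc(F)cc1`

Read from left to right, both reactions drawn here are of one class: each is a [2+2] cycloaddition of a ketene with a carbonyl compound to a beta-lactone.

Same in both: the ketene partner. C6 carries a hydrogen and a methyl group, and C4 is the central carbon, double-bonded to C6 and to its own oxygen. Also the same: the other partner is an aromatic aldehyde, with C3 as the carbonyl carbon, O9 as the carbonyl oxygen, and C3 attached directly to a benzene ring. The 4-(dimethylamino)phenyl member and the 4-fluorophenyl member share their bond changes. Two bonds form: C6-C3, joining the methyl-bearing ketene carbon to the aldehyde carbon, and C4-O9, joining the central ketene carbon to the aldehyde oxygen. No bond breaks outright. C6-C4 drops to a single bond, and C3-O9 drops to a single bond. C4 keeps its own oxygen as a carbonyl group.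

Each product is a beta-lactone, and its ring has four members. The ring atoms run C3, C6, C4, O9 and back to C3. In the product, C6 carries the methyl group and C3 the aryl group, and both carbons are drawn as stereocentres.

The change is in the group on C3: a 4-(dimethylamino)phenyl group in one member, a 4-fluorophenyl group in the other. That group sits directly on C3, an atom that gains a bond. Within it, the dimethylamino group or the fluorine stands further off, on the ring carbon para to the one attached to C3.

The geometries come from B3LYP-D3(BJ)/def2-SVP for both levels; the barriers are told in electronic energy, in the gas phase; the two barriers have one kind of zero: the separated molecules; gaps of 1.0 kcal/mol or less are left uncalled. The 4-(dimethylamino)phenyl member's barrier stands at 13.2 kcal/mol and the 4-fluorophenyl member's at 15.4 kcal/mol at B3LYP-D3(BJ)/def2-SVP; the 4-(dimethylamino)phenyl member's is the lower by 2.2 kcal/mol. At B3LYP-D3(BJ)/def2-TZVP, the 4-(dimethylamino)phenyl member has a barrier of 16.2 kcal/mol and the 4-fluorophenyl member one of 18.2 kcal/mol, a gap of 2.0 kcal/mol with the 4-(dimethylamino)phenyl member as the lower. From B3LYP-D3(BJ)/def2-SVP to B3LYP-D3(BJ)/def2-TZVP the 4-(dimethylamino)phenyl member's barrier moves by +3.0 kcal/mol and the 4-fluorophenyl member's by +2.8 kcal/mol: the gap (the 4-fluorophenyl member's barrier less the 4-(dimethylamino)phenyl member's) goes from +2.2 kcal/mol to +2.0 kcal/mol and so moves by 0.2 kcal/mol. Among 461 counted pairs that 357 reactions of the class form, the sizes of the moves have these medians: 2.8 kcal/mol for a barrier, 0.4 kcal/mol for a gap; for eight of ten gaps the move is 0.8 kcal/mol or less; where the gap is called at B3LYP-D3(BJ)/def2-SVP, in 338 pairs, the order holds at B3LYP-D3(BJ)/def2-TZVP in 323, turns in none and is too close to call in 15; this pair is among those counted. Where a further pair of the class comes in, the gap at B3LYP-D3(BJ)/def2-SVP stands for the gap at B3LYP-D3(BJ)/def2-TZVP, give or take 0.8 kcal/mol in eight cases of ten; against a gap's 0.4 kcal/mol, a barrier's own median move is 2.8 kcal/mol: twice as much or more; the 0.8 kcal/mol comes from the spread of the gaps' moves and holds nothing of the error of either level. For this pair the gap's move is 0.2 kcal/mol: within the 0.8 kcal/mol of eight in ten; and the order stands: the lower barrier is the 4-(dimethylamino)phenyl member's at B3LYP-D3(BJ)/def2-SVP and at B3LYP-D3(BJ)/def2-TZVP.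

How often such an estimate holds was counted on some computed cases of the class; for further cases it may hold less often.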